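Reading `C/[N:9]=[N+:6](\C)[N-:3]C(=O)C(F)(F)F.C[C:5]#[C:8]C(F)F>>C[N:9]1[N:6](C)[N:3](C(=O)C(F)(F)F)[C:8](C(F)F)=[C:5]1C` from the left, N9 carries a methyl group, N6 next to it carries another methyl group, and N3 carries the trifluoroacetyl group, while on the alkyne side C5 bears a methyl group and C8 bears the difluoromethyl group. As drawn, N6 has a formal positive charge and N3 a formal negative charge. The step drawn here, read from left to right, is a 1,3-dipolar cycloaddition of an azimine to an alkyne. In the product N9 is joined to C5 and N3 to C8, so N9-C5 and N3-C8 are the two new bonds, and N9, N6, N3, C8 and C5 make up a drawn ring of five atoms. N9-N6 drops to a single bond, and the triple bond C5-C8 appears as a double bond in the product. At the saddle point the reacting atoms form a ring of five atoms.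

The saddle point and the minima on both sides were optimised at B3LYP-D3(BJ)/def2-SVP in the gas phase, and every other level here is a single point on those geometries. How high is the barrier of this step, how much energy does the step release, and how far does each number differ from one level to another? Barriers are counted from the complex of the two partners; unless something else is named they are given in electronic energy, in the gas phase, at B3LYP-D3(BJ)/def2-SVP. For this step the calculation finds a 16.4 kcal/mol barrier in electronic energy above the complex of the two partners at B3LYP-D3(BJ)/def2-SVP in the gas phase. The step as a whole carries a reaction energy in electronic energy between the minima at the two ends of the path at B3LYP-D3(BJ)/def2-SVP in the gas phase that comes to -50.7 kcal/mol.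

A change of basis set comes next, on the same structures. The two partners now face a 15.7 kcal/mol barrier in electronic energy above the complex of the two partners at B3LYP-D3(BJ)/6-31G(d)//B3LYP-D3(BJ)/def2-SVP in the gas phase. For the whole step this single point yields a reaction energy in electronic energy between the minima at the two ends of the path at B3LYP-D3(BJ)/6-31G(d)//B3LYP-D3(BJ)/def2-SVP in the gas phase that comes to -48.4 kcal/mol. Set against B3LYP-D3(BJ)/def2-SVP, B3LYP-D3(BJ)/6-31G(d)//B3LYP-D3(BJ)/def2-SVP moves the barrier, counted from the complex of the two partners, by 0.6 kcal/mol, which counts as about the same, both in electronic energy in the gas phase.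

Two further single points use this basis set. With the first of them the step has a 17.7 kcal/mol barrier in electronic energy above the complex of the two partners at B3LYP/6-31G(d)//B3LYP-D3(BJ)/def2-SVP in the gas phase. Its two ends are separated by a reaction energy in electronic energy between the minima at the two ends of the path at B3LYP/6-31G(d)//B3LYP-D3(BJ)/def2-SVP in the gas phase that comes to -46.9 kcal/mol. Set against B3LYP-D3(BJ)/def2-SVP, B3LYP/6-31G(d)//B3LYP-D3(BJ)/def2-SVP raises the barrier, counted from the complex of the two partners, by 1.3 kcal/mol, both in electronic energy in the gas phase.

With the second of them the saddle point stands at a 17.7 kcal/mol barrier in electronic energy above the complex of the two partners at M06-2X/6-31G(d)//B3LYP-D3(BJ)/def2-SVP in the gas phase. For the whole step the calculation has a reaction energy in electronic energy between the minima at the two ends of the path at M06-2X/6-31G(d)//B3LYP-D3(BJ)/def2-SVP in the gas phase that comes to -52.8 kcal/mol. Set against B3LYP-D3(BJ)/def2-SVP, M06-2X/6-31G(d)//B3LYP-D3(BJ)/def2-SVP raises the barrier, counted from the complex of the two partners, by 1.3 kcal/mol, both in electronic energy in the gas phase.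

One single point remains. It places the saddle point at an 18.1 kcal/mol barrier in electronic energy above the complex of the two partners at ωB97X-D/def2-SVP//B3LYP-D3(BJ)/def2-SVP in the gas phase. The step as a whole now carries a reaction energy in electronic energy between the minima at the two ends of the path at ωB97X-D/def2-SVP//B3LYP-D3(BJ)/def2-SVP in the gas phase that comes to -58.5 kcal/mol. Set against B3LYP-D3(BJ)/def2-SVP, ωB97X-D/def2-SVP//B3LYP-D3(BJ)/def2-SVP raises the barrier, counted from the complex of the two partners, by 1.7 kcal/mol, both in electronic energy in the gas phase. Outside that comparison, ωB97M-V/def2-TZVP, which benchmarks usually find more accurate, gives this step a reaction energy of -50.8 kcal/mol on the same geometries.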